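Reading the groups off `COC(=O)[CH:1]=[N+:3]=[N-:4].C[C:7](C1CC1)=[S:2]>>COC(=O)[C@H:1]1[N:3]=[N:4][C@@:7](C)(C2CC2)[S:2]1`: C1 carries one hydrogen and a methyl ester group, and its double bond goes to N3 of the diazo unit; C7 carries a methyl group and a cyclopropyl group, and its double bond goes to S2.

As drawn, from left to right, this step is a 1,3-dipolar cycloaddition of a diazo compound to a thiocarbonyl group.

The left-hand molecule is methyl diazoacetate, drawn with a formal plus charge on N3 and a formal minus charge on the terminal N4. The right-hand molecule is a thioketone with S2 as its thiocarbonyl sulfur. Two bonds form. C1-S2 forms between the ester-bearing carbon and sulfur. N4-C7 forms between the terminal nitrogen and the thiocarbonyl carbon. C1-N3 drops to a single bond, and S2-C7 drops to a single bond. The product is drawn with zero formal charge on every atom. In it, C1, S2, C7, N4 and N3 make up one five-membered ring. C1 then bears four different substituents: hydrogen, the ester group, S2 and N3. C7 bears methyl, cyclopropyl, S2 and N4. Both carbons are drawn as stereocentres with a defined configuration.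

Nothing was optimised in a solvent model: the gas-phase geometries are kept, and the energy in such a model is computed on them as they are; the barriers told here are electronic energies, all at B3LYP-D3(BJ)/def2-SVP; a barrier is counted from the separated molecules.

In the gas phase this step's barrier is 6.9 kcal/mol; in a conductor-like polarizable continuum model of acetonitrile it is 9.2 kcal/mol: a change of +2.3 kcal/mol.

Among the steps counted for the class, 46 in all, this change of medium moves the barrier by +1.8 kcal/mol in the median; +0.8 kcal/mol to +2.6 kcal/mol covers eight of ten steps; this step is one of the counted; it lies within that span.

When a further step of the class is taken up, the barrier in the conductor-like model of acetonitrile is estimated as the one in the gas phase plus 1.8 kcal/mol; the margin on that is 1.0 kcal/mol (so far does the span reach from its median); that margin is on the change of medium alone; at 1.0 kcal/mol the margin is over half of the median's 1.8 kcal/mol: the rule says which way the barrier shifts rather than how far.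

Worked through for this step, 6.9 kcal/mol plus 1.8 kcal/mol equals 8.7 kcal/mol; the calculation in the conductor-like model of acetonitrile gives 9.2 kcal/mol, a distance of 0.5 kcal/mol, inside the margin; the barrier in the gas phase, left as it is, lies 2.3 kcal/mol from the value computed in the conductor-like model of acetonitrile.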